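Which groups sit at the reacting atoms of this step, `CC(C)[C:8]1=[CH:3][C@:6]2(C)[N:2]=[N:1][C@H:4]1[N:10]=[N:9]2>>CC(C)[c:8]1[cH:4][n:1][n:2][c:6](C)[cH:3]1.[N:10]#[N:9]`? C6 carries a methyl group and C4 a hydrogen; next to C4 stands C8 with its isopropyl group, and next to C6 stands C3 with a hydrogen. As drawn, from left to right, this step is a retro-Diels-Alder loss of dinitrogen from the bicyclic adduct of an azine and an alkyne. What is the molecule on the left? It is a cage of two bridgehead carbons, C4 and C6, joined by three bridges of two atoms each: C3 and C8 with a double bond, N1 and N2 with a double bond, N9 and N10 with a double bond. And on the right? You have two molecules: a six-membered ring of four carbons and two neighbouring nitrogens, and dinitrogen. Which bonds are gone? C6-N9 and N10-C4 break, one at each bridgehead, and no bond is new between atoms that stood apart. N9-N10, double in the cage, is the triple bond of dinitrogen. C4 and C6, each with four neighbours on the left, are ring atoms with three neighbours on the right. The geometries come from B3LYP-D3(BJ)/def2-SVP and stay the same at both levels; each reaction energy is taken between the separate, relaxed molecules of the two sides; all energies are electronic energies in the gas phase. This step's reaction energy reads -58.6 kcal/mol at B3LYP-D3(BJ)/def2-SVP and -62.9 kcal/mol at B3LYP-D3(BJ)/def2-TZVP, a shift of -4.3 kcal/mol. Among the 44 steps counted for this class, the same change of level shifts the reaction energy by -4.2 kcal/mol in the median, by -4.5 kcal/mol to -4.0 kcal/mol in eight of ten; this step is among those counted and lies inside that span. As to a further step of the class, the estimate of the reaction energy at B3LYP-D3(BJ)/def2-TZVP is the value at B3LYP-D3(BJ)/def2-SVP less 4.2 kcal/mol, give or take 0.3 kcal/mol, as far as that span reaches from the median; the margin tells how well the one level can stand in for the other in this class, not how accurate either is. On this step: -58.6 kcal/mol less 4.2 kcal/mol gives -62.8 kcal/mol, where B3LYP-D3(BJ)/def2-TZVP gives -62.9 kcal/mol, 0.1 kcal/mol away, inside the margin.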